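Bonds to track in `CN(C)C(=O)[C@:8]1([S@@:9](C)=[O:7])CCC[CH2:4]1>>CN(C)C(=O)[C:8]1=[CH:4]CCC1.C[S:9][OH:7]`: H4-O7 forms, H4-C4 breaks, and C8-S9 breaks.

The step drawn here, read from left to right, is a sulfoxide syn elimination.

The left side is one molecule, built on a saturated five-membered carbon ring. C8 is a ring carbon with two substituents. One is a dimethylamide group, attached through its carbonyl carbon. The other is a methylsulfinyl group: S9 carries a methyl group and O7, with the sulfur-oxygen link drawn double. S9 is drawn as a stereocentre. C4 is one of the two ring neighbours of C8, a methylene carbon holding H4 and one further hydrogen.

The right side has two molecules. One is a cyclopentene carrying the dimethylamide group on C8: C4-C8 rises to a double bond, and C4 keeps one hydrogen. The other is methanesulfenic acid, in which S9 holds the methyl group and O7, the sulfur-oxygen link is drawn single, and O7 carries the former H4. H4 passes from C4 to O7, and S9 leaves C8 with its methyl group and O7 attached. No stereocentre remains on the right side.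

Reaction energies are differences between the separate, relaxed molecules of the two sides; one set of geometries, optimised at B3LYP-D3(BJ)/def2-SVP, serves both levels; the comparison is of electronic energies in the gas phase. From B3LYP/def2-SVP to B3LYP-D3(BJ)/def2-SVP this step's reaction energy goes from 1.4 kcal/mol to 13.1 kcal/mol; the shift is +11.7 kcal/mol. For this class (87 counted steps), the median shift is +7.5 kcal/mol, with eight of ten between +6.2 kcal/mol and +11.4 kcal/mol; this step is among those counted and lies over that span. On a further step of the class, the reaction energy at B3LYP-D3(BJ)/def2-SVP is estimated as the one at B3LYP/def2-SVP plus 7.5 kcal/mol, usually to within 3.9 kcal/mol, that span's farthest reach from its median; the margin is on the shift between the two levels alone, not on how accurate either level is. On this step: 1.4 kcal/mol plus 7.5 kcal/mol gives 8.9 kcal/mol; at B3LYP-D3(BJ)/def2-SVP the calculation gives 13.1 kcal/mol; 4.2 kcal/mol apart, outside the margin.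

How often such an estimate holds was counted on some computed cases of the class; for further cases it may hold less often.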